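Start with what sits on the reacting atoms in `O=C(C(F)(F)F)/[CH:5]=[CH:7]/[CH2:9][B:8]1OCCO1>>O=C(C(F)(F)F)[C@H:5]([CH:7]=[CH2:9])[B:8]1OCCO1`. On the left, C5 carries one hydrogen and a carbonyl carbon, and that carbonyl carbon bears a trifluoromethyl group, which makes the molecule a trifluoromethyl ketone. C5 is joined by a double bond to C7, which carries one hydrogen of its own, and the double bond is drawn trans. Next along the chain is C9, a methylene carbon, and it holds the boron, B8. The boron sits in a five-membered ring with two oxygens and two methylene carbons. Its three neighbours are those two oxygens and C9, and the molecule carries no formal charge. The step drawn here, read from left to right, is a 1,3-borotropic shift of an allylboron compound. Boron swaps its carbon partner here. The B8-C9 bond breaks and the new B8-C5 bond forms, which places boron on the carbon that carries the ketone. Along the three-carbon chain, C7-C5 drops to a single bond and C9-C7 rises to a double bond. The boron ring has no bond on the list of changes, and neither do the carbonyl and trifluoromethyl groups. What is new in the product: C5 now bears boron, the carbonyl carbon, a hydrogen and C7, and the drawing marks it as a stereocentre, while C7 and C9 form a terminal vinyl group with C9 as its methylene end. Both barriers are electronic energies in the gas phase, counted from the reactant at its lowest located minimum, on geometries from B3LYP-D3(BJ)/def2-SVP. At M06-2X/def2-TZVP this step's barrier is 35.9 kcal/mol, at ωB97M-V/def2-TZVP 37.7 kcal/mol: a move by +1.8 kcal/mol. That move has a median of +1.5 kcal/mol in its class (131 steps computed alike) and runs from +1.2 kcal/mol to +1.8 kcal/mol in eight of ten: this step lies at the upper edge of that span. What to allow for on a next step of this class computed alike: 0.3 kcal/mol around the barrier at M06-2X/def2-TZVP with the class's median added, as in eight of ten or more of these steps. On this step itself 35.9 kcal/mol with the median added gives 37.4 kcal/mol, 0.3 kcal/mol from the 37.7 kcal/mol at ωB97M-V/def2-TZVP: within that allowance; without the median added the miss is 1.8 kcal/mol; this step is itself among the 131 steps counted.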